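Groups at the reacting atoms, read off `[CH2:4]=[CH:2][CH:9]=[O:1].C1CO[CH:6]=[CH:5]C1>>C1CO[C@H:6]2[CH2:4][CH:2]=[CH:9][O:1][C@H:5]2C1`: C4 is the methylene end of a vinyl group whose C2 is joined to the aldehyde carbon C9, and O1 is the aldehyde oxygen on C9; C6 carries the ring oxygen of the other molecule, and C5 carries a ring methylene.

As drawn, from left to right, this step is a hetero-Diels-Alder reaction of a heterodiene with an alkene.

Two molecules stand on the left. The heterodiene is acrolein, an open chain of C4, C2, C9 and O1, drawn with double bonds at C4-C2 and C9-O1 and a single bond at C2-C9. The alkene is dihydropyran, a six-membered ring of five carbons and one oxygen, with its double bond at C6-C5.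

One molecule stands on the right, with two six-membered rings fused at C6-C5. Two bonds form: C4-C6 forms and O1-C5 forms. C4-C2 drops to a single bond, C9-O1 drops to a single bond, and C6-C5 drops to a single bond, while C2-C9 rises to a double bond. The new ring runs through C6, C4, C2, C9, O1 and C5. O1 is an ether oxygen between C9 and C5, and C4 is a ring methylene between C2 and C6. C5 and C6 each keep one hydrogen and are drawn as stereocentres.

Only the level of the energy changes: the geometries are those of B3LYP-D3(BJ)/def2-SVP; a reaction energy is the difference between the separate, relaxed molecules of the two sides; all energies are electronic energies in the gas phase. For this step the calculation gives a reaction energy of -30.3 kcal/mol at B3LYP-D3(BJ)/def2-SVP and of -22.6 kcal/mol at B3LYP-D3(BJ)/def2-TZVP, a shift of +7.7 kcal/mol. In this class, with 174 steps counted, the same change of level shifts the reaction energy by +7.1 kcal/mol in the median, by +6.6 kcal/mol to +7.9 kcal/mol in eight of ten; this step, one of those counted, lies inside that span. For a further step in this class, the class's rule gives its reaction energy at B3LYP-D3(BJ)/def2-TZVP as the one at B3LYP-D3(BJ)/def2-SVP plus 7.1 kcal/mol, allowing 0.8 kcal/mol, that span's farthest reach from its median; such a margin covers the move from one level to the other and says nothing of the error left at the second. This step by the rule: -30.3 kcal/mol plus 7.1 kcal/mol comes to -23.2 kcal/mol, against -22.6 kcal/mol at B3LYP-D3(BJ)/def2-TZVP; the difference, 0.6 kcal/mol, is inside the margin.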